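I read the drawing first: `COC(C[C@:3]1([O:8]C(C)C)[N:1]=[N:5]1)OC>>COC(C[C:3][O:8]C(C)C)OC.[N:1]#[N:5]`. C3-N1 and C3-N5 have to break, and the drawing shows no new bond to make. The ring as drawn has three atoms, one carbon and two nitrogens, with a double bond between the nitrogens. Next, the neighbours. C3 carries O8, the oxygen of an isopropoxy group, and a methylene that leads on to a carbon with two methoxy groups. The step drawn here, read from left to right, is a loss of dinitrogen from a diazirine to a carbene.

I have three questions. How far do the two carbon-nitrogen bonds stretch at the saddle point? What happens there to N1-N5 and C3-O8? Does the path stop anywhere on the way out?

Lengths first. The ring starts with C3-N1 at 1.45 Å at the reactant end of the path and C3-N5 at 1.46 Å. The optimised saddle point has lengths of 1.70 Å for C3-N1 and 2.02 Å for C3-N5 at the transition state.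

Now I want bond orders. To be clear on terms, the bond orders are of Wiberg's kind, in the IAO basis and the charges are IAO charges, at B3LYP-D3(BJ)/def2-SVP. The saddle point holds a C3-N1 bond order of 0.70 at the transition state and a C3-N5 bond order of 0.52. As for progress, C3-N1 has covered 26% of the way to its product bond order, and C3-N5 has covered 44% of the way to its product bond order. Where does that place the structure between reactant and product? The two breaking bonds have made 35% of their change in bond order on average, and the saddle point is early. How evenly do the two bonds share the change? I note a synchronicity of 0.73 at the transition state.

Now the other two bonds. N1-N5 is drawn double in the ring and triple in the dinitrogen. The same structure has an N1-N5 bond order of 2.29 at the transition state. C3-O8 is drawn single on both sides. In the calculation it stands at a C3-O8 bond order of 1.29. What does the charge on the ring carbon do? C3 carries a charge of 0.33 e on C3 at the reactant end of the path, and then a charge of 0.17 e on C3 at the transition state.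

Back to my last question, the one about stops on the way. The path has a single stage. The saddle point itself has a single imaginary frequency of 502i cm-1.

I am ready for the height of the climb. Unless the sentence names something else, read every energy as free energy (harmonic, 1 atm) at ωB97M-V/def2-TZVP on geometries from B3LYP-D3(BJ)/def2-SVP in the gas phase and every barrier as measured from the minimum at the reactant end of the path. The calculation gives a 27.2 kcal/mol barrier in free energy (harmonic, 1 atm) above the minimum at the reactant end of the path at ωB97M-V/def2-TZVP//B3LYP-D3(BJ)/def2-SVP in the gas phase. Where does the step end? It closes with a reaction energy that comes to -11.3 kcal/mol in free energy (harmonic, 1 atm) between the minima at the two ends of the path at ωB97M-V/def2-TZVP//B3LYP-D3(BJ)/def2-SVP in the gas phase.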